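`COC[C:4](=[CH2:2])[CH2:3][O:1][CH-:6][c:7]1ccccc1`

The carbanion carbon C6 carries one hydrogen, a phenyl ring through C7, and the ether oxygen O1. From O1 the chain runs on to the methylene carbon C3, and C3 sits on C4. That carbon also bears the methoxymethyl group and a double bond to the terminal methylene carbon C2. The formal negative charge stands on C6 in `[CH2:2]=[C:4](COC)[CH2:3][O:1][CH-:6][c:7]1ccccc1` and on O1 in `C=C(COC)C[C@H]([O-])c1ccccc1`. The step drawn here, read from left to right, is a [2,3]-Wittig rearrangement.

Which bonds change? Reading the two drawings, C2-C6 forms and C3-O1 breaks in the same step. C4-C3 rises to a double bond, and C2-C4 drops to a single bond. O1 stays on C6, beside the phenyl ring, and the methoxymethyl group stays on C4.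

How high is the barrier to this change, and what separates the two sides in energy? The saddle point and the minima on both sides were optimised at B3LYP-D3(BJ)/def2-SVP, and every other level here is a single point on those structures. The level is B3LYP-D3(BJ)/def2-SVP in the gas phase and the energies are given in electronic energy, unless something else is named; a barrier is counted from the reactant at its lowest located minimum. For the step, the calculation finds a barrier in electronic energy above the reactant at its lowest located minimum at B3LYP-D3(BJ)/def2-SVP in the gas phase that comes to 3.0 kcal/mol. Between the two sides stands a reaction energy in electronic energy between the separate, relaxed molecules of the two sides at B3LYP-D3(BJ)/def2-SVP in the gas phase that comes to -27.9 kcal/mol.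

What do the two numbers become once the dispersion term is left out? The step then has a barrier in electronic energy above the reactant at its lowest located minimum at B3LYP/def2-SVP//B3LYP-D3(BJ)/def2-SVP in the gas phase that comes to 3.6 kcal/mol. Its two sides are separated by a reaction energy in electronic energy between the separate, relaxed molecules of the two sides at B3LYP/def2-SVP//B3LYP-D3(BJ)/def2-SVP in the gas phase that comes to -26.9 kcal/mol. At B3LYP-D3(BJ)/def2-SVP, in electronic energy, the D3(BJ) dispersion term moves the barrier, counted from the reactant at its lowest located minimum, by 0.6 kcal/mol, which counts as about the same.

The next level brings another functional and another basis set, so what does it give for this saddle point? Here the step comes out with a barrier in electronic energy above the reactant at its lowest located minimum at M06-2X/6-311+G(d,p)//B3LYP-D3(BJ)/def2-SVP in the gas phase that comes to 6.7 kcal/mol. For the two sides there is a reaction energy in electronic energy between the separate, relaxed molecules of the two sides at M06-2X/6-311+G(d,p)//B3LYP-D3(BJ)/def2-SVP in the gas phase that comes to -29.5 kcal/mol. In electronic energy in the gas phase, the change from B3LYP-D3(BJ)/def2-SVP to M06-2X/6-311+G(d,p)//B3LYP-D3(BJ)/def2-SVP raises the barrier, counted from the reactant at its lowest located minimum, by 3.7 kcal/mol.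

Two levels remain, and they share one functional with two different basis sets. What does the pair give, taking the smaller basis set to begin with? That level assigns the step a barrier in electronic energy above the reactant at its lowest located minimum at ωB97X-D/def2-SVP//B3LYP-D3(BJ)/def2-SVP in the gas phase that comes to 7.3 kcal/mol. The two sides stand apart by a reaction energy in electronic energy between the separate, relaxed molecules of the two sides at ωB97X-D/def2-SVP//B3LYP-D3(BJ)/def2-SVP in the gas phase that comes to -31.4 kcal/mol. In electronic energy in the gas phase, the change from B3LYP-D3(BJ)/def2-SVP to ωB97X-D/def2-SVP//B3LYP-D3(BJ)/def2-SVP raises the barrier, counted from the reactant at its lowest located minimum, by 4.3 kcal/mol.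

And with the larger basis set? The step now has a barrier in electronic energy above the reactant at its lowest located minimum at ωB97X-D/def2-TZVP//B3LYP-D3(BJ)/def2-SVP in the gas phase that comes to 6.4 kcal/mol. The two sides are separated by a reaction energy in electronic energy between the separate, relaxed molecules of the two sides at ωB97X-D/def2-TZVP//B3LYP-D3(BJ)/def2-SVP in the gas phase that comes to -31.7 kcal/mol. In electronic energy in the gas phase, the change from B3LYP-D3(BJ)/def2-SVP to ωB97X-D/def2-TZVP//B3LYP-D3(BJ)/def2-SVP raises the barrier, counted from the reactant at its lowest located minimum, by 3.4 kcal/mol.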